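Student: How close can somebody come to the transition state of this amino shift with nothing but the drawn structures?

A fair way to answer is to follow one attempt. The forecaster could see the labelled reaction, `[H]/[N:1]=[C:5](\N)[CH:9](N)[NH2:2]>>N[C:5]1([NH2:2])[NH:1][CH:9]1N`, the list of bonds that change, and the method that was going to be used. It could see no energy, no length and no bond order from the calculation.

What the drawing shows is this. In `[H]/[N:1]=[C:5](\N)[CH:9](N)[NH2:2]` the imine nitrogen N1 is doubly bonded to C5, C5 is joined to C9, and C9 carries the amino nitrogen N2. In `N[C:5]1([NH2:2])[NH:1][CH:9]1N` N1, C5 and C9 make up a ring of three atoms, and N2 stands on C5. C9-N1 forms, C5-N2 forms and C9-N2 breaks. The four reacting atoms N1, C5, N2 and C9 make a ring of four at the saddle point.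

Now the reasoning. The forecaster argued that the conjugation of the amidine group would be destroyed as C5 becomes tetrahedral. It reasoned that the small ring of the product would be costly, and that the lone pairs of the three nitrogens on C5 should repel one another. The forecaster pictured the migrating N2 bridging C5 and C9 while the ring closes, so it thought that the bridge and the closing ring would have to coexist at the saddle point. From all this it expected a very costly climb. The forecaster assumed the product to lie above the reactant, so it expected a transition state that looks like the product. The ring bond from C9 to N1 should then be stretched only somewhat beyond a normal single bond. The bond from C9 to N2 was expected to be clearly lengthened, with N2 largely handed over to C5.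

Then the calculation, geometry to begin with. The saddle point shows 1.58 Å for C5-N2 and 2.35 Å for C9-N1 and 2.07 Å for C9-N2 at the transition state. For reference, the calculation gives C9-N2 at 1.48 Å at the reactant end of the path and C9-N1 at 1.50 Å at the product end of the path.

How far has each bond come? A word on terms: by bond order is meant the Wiberg bond order in the IAO basis, by charge the IAO charge, at B3LYP-D3(BJ)/def2-SVP. By that count, C5-N2 has made 70% of its change in bond order at the transition state, and C9-N2 has made 69% of its change in bond order. For the ring closure, C9-N1 has made 4% of its change in bond order. As for the sequence, along the path C5-N2 and C9-N2 change together, and along the path C9-N1 lags behind C9-N2. Even so, the path runs in one stage. The nitrogen that has yet to close the ring is seen in the charges: the calculation gives N1 with a charge of -0.51 e at the reactant end of the path and N1 with a charge of -0.77 e at the transition state. Over the whole set, on average the three forming and breaking bonds stand at 47% of their change in bond order.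

Now the energies need a convention: energies are given in electronic energy at ωB97M-V/def2-TZVP//B3LYP-D3(BJ)/def2-SVP in the gas phase, unless something else is named, and a barrier is counted from the minimum at the reactant end of the path. The calculation gives a reaction energy of 25.4 kcal/mol in electronic energy between the minima at the two ends of the path at ωB97M-V/def2-TZVP//B3LYP-D3(BJ)/def2-SVP in the gas phase. For the climb it gives a barrier of 63.1 kcal/mol in electronic energy above the minimum at the reactant end of the path at ωB97M-V/def2-TZVP//B3LYP-D3(BJ)/def2-SVP in the gas phase.

That leaves the verdicts, item by item. On the height: the blind forecast of 62.0 kcal/mol for the barrier in electronic energy above the minimum at the reactant end of the path at ωB97M-V/def2-TZVP//B3LYP-D3(BJ)/def2-SVP in the gas phase came out 1.1 kcal/mol too low, which counts as a hit. On the bond that breaks: the blind forecast of 2.05 Å for C9-N2 at the transition state came out 0.02 Å too short, which counts as a hit. On the bond that closes the ring: the forecast of 1.85 Å for C9-N1 came out 0.50 Å too short. On where the saddle point stands along the path: the blind forecast that the transition state would be late does not hold: this is a central transition state.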